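Note to self on one step. The forecaster could see the structures, the bonds that change, the level and the medium, and it could see no number from the calculation: no energy, no distance, no bond order.

The step as drawn is `C[C@H:5]1[C:1](c2cccc([N+](=O)[O-])c2)=[CH:7][CH2:6][S:3]1(=O)=O>>C/[CH:5]=[C:1](/c1cccc([N+](=O)[O-])c1)[CH:7]=[CH2:6].O=[S:3]=O`.

The step drawn here, read from left to right, is a cheletropic loss of sulfur dioxide from a 3-sulfolene to a diene.

Reading the drawing first. The reactant is a five-membered ring with one sulfur in it, and that sulfur carries two oxygens. Going round the ring, the atoms are S3, C5, C1, C7, C6 and back to S3. C5 bears a methyl group and one hydrogen. C1 bears the aryl ring with its nitro group. C6 is a plain methylene, and the ring's one carbon-carbon double bond joins C1 and C7. Two bonds break, C5-S3 and C6-S3, and the sulfur leaves with its two oxygens as sulfur dioxide. On the carbon side, C5-C1 rises to a double bond, C7-C6 rises to a double bond and C1-C7 drops to a single bond.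

Now the forecaster's line of thought. The forecaster pictured both carbon-sulfur bonds stretching in one motion. It reasoned that the substituents would make the saddle point unsymmetrical. The forecaster argued that the methyl group on C5 would let C5-S3 take on allylic radical or cationic character more readily than C6-S3. It expected C5-S3 to be the longer of the two at the saddle point, with the sulfur held closer to C6. The forecaster judged each stretch against a normal carbon-sulfur single bond in a sulfone. It pictured the diene as not yet planar and the sulfur dioxide as not yet free at that point. It concluded that the saddle point would sit in the central region of the path. For the barrier the forecaster reasoned from the unsubstituted parent. It thought that the nitrophenyl group on C1 would lie in conjugation with the emerging diene and would lower the cost of loosening the ring. The forecaster argued that this group and the methyl at C5 should bring the barrier under the parent's value.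

On to the optimised structures. The calculation starts the ring at a C5-S3 distance of 1.85 Å at the reactant end of the path and a C6-S3 distance of 1.84 Å. At the saddle point the optimised structure has a C5-S3 distance of 2.22 Å at the transition state, and the forecast of 2.55 Å for C5-S3 was 0.33 Å too long. The bond to the methylene end comes out with a C6-S3 distance of 2.43 Å; the forecast of 2.25 Å for C6-S3 was 0.18 Å too short. Side by side, C5-S3 at the transition state, 2.22 Å, is shorter than C6-S3, 2.43 Å.

How far have the bonds come, then? The bond orders are of Wiberg's kind, in the IAO basis and the charges are IAO charges, at B3LYP-D3(BJ)/def2-SVP. S3 carries 1.90 e on S3 at the reactant end of the path, then 1.51 e on S3 at the transition state. C5 moves from -0.28 e on C5 at the reactant end of the path to -0.18 e on C5 at the transition state. For C6 the pair is -0.44 e on C6 at the reactant end of the path and -0.31 e on C6 at the transition state. Along the carbon chain the saddle point has a C5-C1 bond order of 1.26, a C7-C6 bond order of 1.43 and a C1-C7 bond order of 1.44. The two bonds to sulfur stand at a C5-S3 bond order of 0.40 and a C6-S3 bond order of 0.29. The bond order of C6-S3 at the transition state, 0.29, is smaller than that of C5-S3, 0.40. C5-S3 stands at 48% of its change in bond order at the transition state, and C6-S3 stands at 62% of its change in bond order. On average the two breaking bonds stand at 55% of their change in bond order. The same structure comes with a synchronicity of 0.87 at the transition state. The blind forecast that the transition state would be central holds: the saddle point is central. Along the path the bonds change in one stage.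

Energies now. What follows is free energy (harmonic, 1 M) at ωB97M-V/def2-TZVP on geometries from B3LYP-D3(BJ)/def2-SVP in the gas phase wherever nothing else is named, with each barrier counted from the minimum at the reactant end of the path. The step as a whole comes with a 9.0 kcal/mol reaction energy in free energy (harmonic, 1 M) between the minima at the two ends of the path at ωB97M-V/def2-TZVP//B3LYP-D3(BJ)/def2-SVP in the gas phase. Continuum media enter as a side check. Here, going from the gas phase to a conductor-like polarizable continuum model of toluene at B3LYP-D3(BJ)/def2-SVP, in electronic energy, raises the barrier, counted from the reactant at its lowest located minimum, by 1.2 kcal/mol. Likewise, going from the gas phase to a conductor-like polarizable continuum model of acetonitrile at B3LYP-D3(BJ)/def2-SVP, in electronic energy, raises the barrier, counted from the reactant at its lowest located minimum, by 2.1 kcal/mol. With the other model, going from the gas phase to the SMD (solvation model based on density) continuum model of acetonitrile at B3LYP-D3(BJ)/def2-SVP, in electronic energy, raises the barrier, counted from the reactant at its lowest located minimum, by 2.1 kcal/mol.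

Last comes the climb itself, across five functionals. The barrier in free energy (harmonic, 1 M) above the minimum at the reactant end of the path in the gas phase, always with the saddle point and the minima on both sides as optimised at B3LYP-D3(BJ)/def2-SVP, comes to 20.5 kcal/mol at B3LYP-D3(BJ)/def2-SVP, 32.2 kcal/mol at M06-2X/def2-TZVP, 27.9 kcal/mol at PBE0-D3(BJ)/def2-SVP, 29.5 kcal/mol at ωB97X-D/def2-SVP and 34.2 kcal/mol at ωB97M-V/def2-TZVP. The blind forecast of 30.0 kcal/mol for the barrier in free energy (harmonic, 1 M) above the minimum at the reactant end of the path at ωB97M-V/def2-TZVP//B3LYP-D3(BJ)/def2-SVP in the gas phase was 4.2 kcal/mol too low.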